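The methyl member: `C[C@H:6]1[CH:3]=[CH:8][CH2:7][N:1]=[N:2]1>>C/[CH:6]=[CH:3]\[CH:8]=[CH2:7].[N:1]#[N:2]`. The 3-furyl member: `c1cc([C@@H:6]2[CH:3]=[CH:8][CH2:7][N:1]=[N:2]2)co1>>c1cc(/[CH:6]=[CH:3]\[CH:8]=[CH2:7])co1.[N:2]#[N:1]`. Each of the two reactions drawn here, read from left to right, is a retro-Diels-Alder loss of dinitrogen from a 3,6-dihydropyridazine to a diene.

A single group separates the two structures: the methyl member carries a methyl group on C6, and the 3-furyl member carries a furan ring there, bound through a beta carbon of that ring. Each reactant is a six-membered ring of four carbon atoms and two adjacent nitrogen atoms, with one carbon-carbon double bond and one nitrogen-nitrogen double bond. Around the ring the atoms run C6, C3, C8, C7, N1, N2, and N2 closes back onto C6. C7 is a methylene carbon, and C6 bears the varied group and one hydrogen. In both members C6-N2 and C7-N1 break, and no bond forms between atoms that were apart. C6-C3 rises to a double bond, C8-C7 rises to a double bond, C3-C8 drops to a single bond, and N1-N2 becomes a triple bond. The varied group sits directly on C6, an atom that loses a bond, and stays attached to it. The products are dinitrogen, from N1 and N2, and an open-chain diene with the backbone C6, C3, C8, C7. This diene ends in a methylene at C7 and has its C6-C3 double bond drawn Z. The methyl member gives a five-carbon diene, and the 3-furyl member gives a diene with the furan ring at its C6 end.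

Each structure is optimised at B3LYP-D3(BJ)/def2-SVP, and the harmonic frequencies are computed on it at the same level; a barrier means, for both members, the height above the reactant at its lowest located minimum; every barrier below is computed at B3LYP-D3(BJ)/def2-SVP in the gas phase; gaps of 1.0 kcal/mol or less are left uncalled; the free energies are for 298.15 K, each molecule taken as an ideal gas at 1 atm. For the methyl member the barrier in electronic energy is 11.9 kcal/mol, for the 3-furyl member it is 8.5 kcal/mol, a gap of 3.4 kcal/mol with the 3-furyl member as the lower. In free energy, the methyl member has a barrier of 9.8 kcal/mol and the 3-furyl member one of 6.9 kcal/mol; the 3-furyl member's is the lower by 2.9 kcal/mol. The change from electronic energy to free energy moves the methyl member's barrier by -2.1 kcal/mol and the 3-furyl member's by -1.6 kcal/mol; the gap, the 3-furyl member's barrier less the methyl member's, goes from -3.4 kcal/mol to -2.9 kcal/mol: a move of 0.5 kcal/mol. For the 315 pairs counted in this class, which 253 reactions make up, barriers move by 1.8 kcal/mol in the median, gaps by 0.4 kcal/mol, each taken without its sign; in eight of ten pairs the gap moves by 0.7 kcal/mol at most; the order that is called in electronic energy, in 144 pairs, stands in free energy in 120, is turned round in none and is too close to call in 24; the count takes in this pair too. With a further pair of the class in view, carry the gap over from electronic energy to free energy unchanged and allow 0.7 kcal/mol, which covers eight cases of ten; a single barrier is another matter: its median move, 1.8 kcal/mol, is at least twice the gap's, 0.4 kcal/mol; what is counted is what the change of the kind of energy does to a pair's gap, not the error of the harmonic treatment. For this pair the gap's move is 0.5 kcal/mol: within the 0.7 kcal/mol that covers eight cases of ten; and the order stands: the lower barrier is the 3-furyl member's in electronic energy and in free energy.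

How often such an estimate holds was counted on some computed cases of the class; for further cases it may hold less often.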